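`C[C:3]#[N+:2][S-:7].CC[C:1](C1CC1)=[O:9]`

The question is how high the barrier is in each of four reactions that differ only in the group on C3, and which other quantity changes from member to member along with it.

Take the methyl member as drawn: `C[C:3]#[N+:2][S-:7].CC[C:1](C1CC1)=[O:9]>>CC[C@@:1]1(C2CC2)[S:7][N:2]=[C:3](C)[O:9]1`. On the left stands `C[C:3]#[N+:2][S-:7]`, the chain C3, N2, S7, with the methyl group on C3, a formal positive charge on N2 and a formal negative charge on S7. Its partner is the ketone `CC[C:1](=[O:9])C1CC1`, in which C1 carries an ethyl group and a cyclopropyl ring and is double-bonded to O9. This ketone is the same in all four members.

Two bonds form in every member: C3-O9 and S7-C1. O9-C1 drops to a single bond. C3-N2 is drawn triple on the left and double on the right. The product of the methyl member is `CC[C@:1]1(C2CC2)[O:9][C:3](C)=[N:2][S:7]1`. Each product as drawn holds a five-membered ring of one sulfur, one nitrogen, one oxygen and two carbons. C1 keeps the ethyl group and the cyclopropyl ring.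

What differs sits directly on C3, one of the atoms that gains a new bond. The varied group always joins C3 through a carbon. In the methyl member, that carbon bears hydrogen alone. In `FC(F)[C:3]#[N+:2][S-:7]` it is part of the difluoromethyl group and bears two fluorine atoms. In `FC(F)(F)[C:3]#[N+:2][S-:7]` it is part of the trifluoromethyl group and bears three. In `N#CC[C:3]#[N+:2][S-:7]` it is the methylene of the cyanomethyl group and bears the cyano group. As drawn, then, the members fall into three sets: two with fluorine on the carbon joined to C3, one with a cyano group there, and one with hydrogen alone.

How high are the barriers? The level is ωB97M-V/def2-TZVP//B3LYP-D3(BJ)/def2-SVP in the gas phase and the energies are given in electronic energy, unless something else is named; a barrier is counted from the separated molecules. In rising order of the barrier in electronic energy above the separated molecules at ωB97M-V/def2-TZVP//B3LYP-D3(BJ)/def2-SVP in the gas phase: the cyanomethyl member, 4.7 kcal/mol; the difluoromethyl member, 6.4 kcal/mol, and the trifluoromethyl member, 6.6 kcal/mol, about the same; the methyl member, 7.8 kcal/mol. The spread across the series comes out as a range of 3.1 kcal/mol between the lowest and the highest value of the barrier in electronic energy above the separated molecules at ωB97M-V/def2-TZVP//B3LYP-D3(BJ)/def2-SVP in the gas phase in the series. Beside it stands a range of 3.2 kcal/mol between the lowest and the highest value of the barrier in electronic energy above the separated molecules at B3LYP-D3(BJ)/def2-SVP in the gas phase in the series.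

Does the reaction energy change from member to member along with the barrier? Reading each reaction from reactants to product, the calculation has a reaction energy of -35.9 kcal/mol in electronic energy between the separate, relaxed molecules of the two sides at ωB97M-V/def2-TZVP//B3LYP-D3(BJ)/def2-SVP in the gas phase for the methyl member. Next comes a reaction energy of -42.6 kcal/mol in electronic energy between the separate, relaxed molecules of the two sides at ωB97M-V/def2-TZVP//B3LYP-D3(BJ)/def2-SVP in the gas phase for the difluoromethyl member. Then there is a reaction energy of -43.8 kcal/mol in electronic energy between the separate, relaxed molecules of the two sides at ωB97M-V/def2-TZVP//B3LYP-D3(BJ)/def2-SVP in the gas phase for the trifluoromethyl member. The remaining value is a reaction energy of -42.8 kcal/mol in electronic energy between the separate, relaxed molecules of the two sides at ωB97M-V/def2-TZVP//B3LYP-D3(BJ)/def2-SVP in the gas phase for the cyanomethyl member.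

Now the transition state, and how far the two new bonds have come there. Charges are IAO charges and bond orders are Wiberg bond orders in the IAO basis, at B3LYP-D3(BJ)/def2-SVP. The transition state is early in all four members. The distance to ask about is the one between sulfur and the ketone carbon. In rising order of the length of S7-C1 at the transition state: the methyl member, 2.58 Å; the cyanomethyl member, 2.71 Å, and the difluoromethyl member, 2.73 Å, about the same; the trifluoromethyl member, 2.82 Å. The other new bond is C3-O9. The optimised structures have C3-O9 at 1.92 Å at the transition state of the methyl member and C3-O9 at 1.88 Å at the transition state of the difluoromethyl member. Beside them stand C3-O9 at 1.88 Å at the transition state of the trifluoromethyl member and C3-O9 at 1.90 Å at the transition state of the cyanomethyl member. Which of the two new bonds has come further in the cyanomethyl and difluoromethyl members? At the transition state of the cyanomethyl member, C3-O9 and S7-C1 are about equally far along, and C3-O9 and S7-C1 are about equally far along at the transition state of the difluoromethyl member.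

Now the charges, beginning with the atom that carries the varied group. In rising order of the charge on C3 at the transition state: the trifluoromethyl member, 0.15 e; the difluoromethyl member, 0.18 e; the cyanomethyl member, 0.23 e; the methyl member, 0.26 e. Does the charge on C3 go along with the barrier?

Among the four members, in three of the five pairs that differ in both, the lower barrier in electronic energy above the separated molecules at ωB97M-V/def2-TZVP//B3LYP-D3(BJ)/def2-SVP in the gas phase goes with the less positive charge on C3 at the transition state, in the other two with the more positive: the two do not go one way together.

The next atom is O9. The computed structures carry a charge of -0.47 e on O9 at the transition state of the methyl member and a charge of -0.44 e on O9 at the transition state of the difluoromethyl member. Next to these come a charge of -0.42 e on O9 at the transition state of the trifluoromethyl member and a charge of -0.45 e on O9 at the transition state of the cyanomethyl member. Does the charge on O9 go along with the barrier?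

Among the four members, in two of the three pairs that differ in both, the lower barrier in electronic energy above the separated molecules at ωB97M-V/def2-TZVP//B3LYP-D3(BJ)/def2-SVP in the gas phase goes with the less negative charge on O9 at the transition state, in the other one with the more negative: the two do not go one way together; in two further pairs the barrier differs though that charge does not.

The remaining atoms are S7 and C1, the two ends of the other new bond. The calculation places a charge of -0.05 e on S7 at the transition state of the methyl member and a charge of 0.32 e on C1. Beside these stand a charge of -0.04 e on S7 at the transition state of the difluoromethyl member and a charge of 0.34 e on C1. Next come a charge of -0.04 e on S7 at the transition state of the trifluoromethyl member and a charge of 0.35 e on C1. The remaining pair is a charge of -0.06 e on S7 at the transition state of the cyanomethyl member and a charge of 0.34 e on C1.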